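`CCO[C:7](=[O:3])[C@H:9](C)[Si:1](C)(C)C`

C9 carries a hydrogen, a methyl group and the silicon Si1 with its three methyl groups. Its other neighbour is C7, the ester carbon, which bears the carbonyl oxygen O3 and an ethoxy group. The drawing, for later: `CCO[C:7](=[O:3])[C@H:9](C)[Si:1](C)(C)C>>CCO/[C:7]([O:3][Si:1](C)(C)C)=[CH:9]/C`. The step drawn here, read from left to right, is a 1,3-shift of a silyl group from carbon to oxygen. Reading the two sides against each other, Si1-O3 forms and Si1-C9 breaks; C9-C7 rises to a double bond and C7-O3 drops to a single bond. The ethoxy group stays on C7, and the methyl group and the hydrogen stay on C9.

How high should that climb be? The forecaster pictured silicon bridging C9 and O3 at once. It expected that cyclic arrangement to cost energy at the ester carbon and at silicon. It reasoned that silicon would lower that cost by expanding its coordination. It also expected the ester to stabilize carbanion-like character at C9.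

Then the energy of the whole step. The forecaster reasoned that a weak silicon-carbon bond was being traded for a strong silicon-oxygen bond. It expected that gain to outweigh the cost of turning a carbonyl pi bond into a carbon-carbon pi bond. It also expected the two oxygen lone pairs to conjugate with the new double bond. The forecaster concluded that the step should run downhill.

Now the climb itself. The level is ωB97M-V/def2-TZVP//B3LYP-D3(BJ)/def2-SVP in the gas phase and the energies are given in electronic energy, unless something else is named; a barrier is counted from the reactant at its lowest located minimum. For the saddle point of this shift the calculation gives a barrier of 39.5 kcal/mol in electronic energy above the reactant at its lowest located minimum at ωB97M-V/def2-TZVP//B3LYP-D3(BJ)/def2-SVP in the gas phase. The blind forecast of 33.0 kcal/mol for the barrier in electronic energy above the reactant at its lowest located minimum at ωB97M-V/def2-TZVP//B3LYP-D3(BJ)/def2-SVP in the gas phase came out 6.5 kcal/mol too low.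

Next comes the level of theory, with the structures kept as they are. On the geometries optimised at B3LYP-D3(BJ)/def2-SVP, the saddle point's and those of the minima on both sides, the barrier in electronic energy above the reactant at its lowest located minimum in the gas phase comes to 43.0 kcal/mol at B3LYP-D3(BJ)/def2-SVP, 43.1 kcal/mol at M06-2X/6-311+G(d,p), 42.1 kcal/mol at PBE0-D3(BJ)/def2-SVP, 44.8 kcal/mol at ωB97X-D/def2-SVP and 39.5 kcal/mol at ωB97M-V/def2-TZVP. Taking the shifts one at a time, set against B3LYP-D3(BJ)/def2-SVP, M06-2X/6-311+G(d,p)//B3LYP-D3(BJ)/def2-SVP moves the barrier, counted from the reactant at its lowest located minimum, by 0.1 kcal/mol, which counts as about the same, both in electronic energy in the gas phase, and set against B3LYP-D3(BJ)/def2-SVP, PBE0-D3(BJ)/def2-SVP//B3LYP-D3(BJ)/def2-SVP moves the barrier, counted from the reactant at its lowest located minimum, by 0.9 kcal/mol, which counts as about the same, both in electronic energy in the gas phase. Third on my list, set against B3LYP-D3(BJ)/def2-SVP, ωB97X-D/def2-SVP//B3LYP-D3(BJ)/def2-SVP raises the barrier, counted from the reactant at its lowest located minimum, by 1.8 kcal/mol, both in electronic energy in the gas phase.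

Solvent comes last, two media with two models each. Going from the gas phase to a conductor-like polarizable continuum model of acetonitrile at B3LYP-D3(BJ)/def2-SVP, in electronic energy, raises the barrier, counted from the reactant at its lowest located minimum, by 1.4 kcal/mol, while going from the gas phase to the SMD (solvation model based on density) continuum model of acetonitrile at B3LYP-D3(BJ)/def2-SVP, in electronic energy, moves the barrier, counted from the reactant at its lowest located minimum, by 0.9 kcal/mol, which counts as about the same. For the other medium, going from the gas phase to a conductor-like polarizable continuum model of toluene at B3LYP-D3(BJ)/def2-SVP, in electronic energy, moves the barrier, counted from the reactant at its lowest located minimum, by 0.8 kcal/mol, which counts as about the same, while going from the gas phase to the SMD (solvation model based on density) continuum model of toluene at B3LYP-D3(BJ)/def2-SVP, in electronic energy, moves the barrier, counted from the reactant at its lowest located minimum, by 0.5 kcal/mol, which counts as about the same.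

Last, where the step leads. The step ends with a reaction energy of 4.3 kcal/mol in electronic energy between the minima at the two ends of the path at ωB97M-V/def2-TZVP//B3LYP-D3(BJ)/def2-SVP in the gas phase. The path also shows a reaction energy of 5.9 kcal/mol in electronic energy between the minima at the two ends of the path at B3LYP-D3(BJ)/def2-SVP in the gas phase. The calculation also has a reaction energy of 1.9 kcal/mol in electronic energy between the separate, relaxed molecules of the two sides at ωB97M-V/def2-TZVP//B3LYP-D3(BJ)/def2-SVP in the gas phase. The blind forecast of -8.0 kcal/mol for the reaction energy in electronic energy between the separate, relaxed molecules of the two sides at ωB97M-V/def2-TZVP//B3LYP-D3(BJ)/def2-SVP in the gas phase came out 9.9 kcal/mol too low.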